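Question: which bonds change in the step `CC(=O)O/[CH:2]=[CH:9]/[CH:4]=[CH2:1].C1CC1[CH:6]=[S:7]>>CC(=O)O[C@H:2]1[CH:9]=[CH:4][CH2:1][C@H:6](C2CC2)[S:7]1`, and how high is its barrier? The diene `CC(=O)O/[CH:2]=[CH:9]/[CH:4]=[CH2:1]` carries an acetoxy group, bonded through oxygen, on its end carbon C2, and an unsubstituted methylene end at C1. The partner `C1CC1[CH:6]=[S:7]` carries a cyclopropyl group and a hydrogen on C6, and S7 is bonded to C6 alone. As drawn, from left to right, this step is a hetero-Diels-Alder reaction of a diene with a thiocarbonyl compound. The diene chain runs C2, C9, C4, C1, with C9-C2 and C1-C4 drawn double and C4-C9 drawn single. Two bonds form: C1-C6 joins the methylene end to the thiocarbonyl carbon, and C2-S7 joins the acetoxy-bearing carbon to sulfur. C9-C2 drops to a single bond, C1-C4 drops to a single bond, C6-S7 drops to a single bond, and C4-C9 rises to a double bond. At the saddle point the reacting atoms form a ring of six atoms, exo with the cyclopropyl group as reference. The product `CC(=O)O[C@H:2]1[CH:9]=[CH:4][CH2:1][C@H:6](C2CC2)[S:7]1` holds a new sulfur-containing ring, in which C2 bears the acetoxy group and S7, and C6 bears the cyclopropyl group and S7; both carbons are drawn as stereocentres. In this class two molecules meet at the saddle point; level, geometries and harmonic frequencies: B3LYP-D3(BJ)/def2-SVP, gas phase; both barriers count from the separated molecules. At absolute zero the vibrations still hold energy, the zero-point energy; its change up to the saddle point corrects the electronic barrier. A correction of +1.7 kcal/mol leads from this step's barrier of 4.2 kcal/mol in electronic energy to 5.9 kcal/mol with zero-point energy. Four in five of 148 counted steps of the class show a correction from +0.9 kcal/mol to +1.8 kcal/mol, median +1.4 kcal/mol; this step's correction lies inside that range. On a further step of the class add 1.4 kcal/mol to the electronic barrier and keep a margin of 0.5 kcal/mol: that held in at least four of five counted steps. This step's own sum, 5.6 kcal/mol, misses the computed 5.9 kcal/mol by 0.3 kcal/mol: inside the margin.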